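Note to self on this one. What the forecaster could see: the structures, the bonds that change, the level, the medium and what was being asked. What it could not see: any number from the calculation.

The step as drawn: `c1(cc(Br)cc([c:6]1[O-:9])Br)-c1n(C)c(c(Br)c1Br)Br.Fc1ccc(cc1)[CH2:5][Br:8]>>[CH2:5](c1ccc(F)cc1)[O:9][c:6]1c(Br)cc(Br)cc1-c1n(c(Br)c(Br)c1Br)C.[Br-:8]`.

What happens here is a displacement of halide from an alkyl halide by an aryloxide.

On the left, O9 carries the negative charge and is bonded to ring carbon C6, while C5 is the methylene carbon of the fluorobenzyl bromide and bears Br8. On the right, O9 is bonded to C5 and Br8 stands alone as bromide. So O9-C5 forms and C5-Br8 breaks.

The forecaster reasoned that O9 would be a poor nucleophile for an oxyanion. It reasoned that the charge on O9 would be spread into the ring and drained by the bromines and the tribromopyrrole ring. The forecaster expected the benzylic position to lower the barrier. It reasoned that the anion's stabilisation and the loss of its binding to the fluorobenzyl bromide should raise the barrier above that of a simple, strongly basic oxyanion. The forecaster expected near-balanced energies between the two sides. It pictured a central transition state with C5-Br8 stretched. The forecaster expected the weak nucleophile and the benzylic carbon to keep O9-C5 long.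

Energies and geometries were obtained with OrbMol v2 (a neural network potential).

The zero is the complex of the two partners, in gas-phase electronic energy, unless said otherwise.

Now the height of the step. The calculation comes to a barrier of 20.6 kcal/mol; the blind forecast of 15.0 kcal/mol for the barrier turned out 5.6 kcal/mol too low. The path started from one initial conformer.

Next, the geometry and the electrons of the saddle point. Bond orders (Wiberg) and charges were computed with GFN2-xTB.

The atoms of the exchange are arranged with O9-C5-Br8 at 163° at the saddle point. On charge, the substrate has given up charge at the transition state, and the fluorobenzyl bromide has taken up charge at the saddle point. On the ring side of O9, the structure shows a bond order of 1.30 for C6-O9 at the saddle. The two bonds being exchanged show a bond order of 0.37 for O9-C5 and a bond order of 0.40 for C5-Br8.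

Now the lengths, bond by bond. For the bond that breaks, the calculation shows a C5-Br8 separation of 1.98 Å at the reactant end of the path. Next comes C5-Br8 at 2.62 Å at the transition state; the guess of 2.40 Å for C5-Br8 lay 0.22 Å too short.

For the bond that forms, the optimised product has an O9-C5 separation of 1.44 Å at the product end. Against that stands O9-C5 at 1.93 Å at the transition state; the forecast of 2.02 Å for O9-C5 proved 0.09 Å too long. The potential mimics ωB97M-V in def2-TZVPD.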